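I begin with the groups around the reacting atoms in the drawn step, `c1([c:8]c(O)c(cc1C(N1Cc2c(cccc2)C1)=O)C(OC)=O)OC[CH:1]=[CH2:5]>>c1(c(C(OC)=O)cc(c2OC[CH:1][CH2:5][c:8]21)C(N1Cc2ccccc2C1)=O)O`. C8 is a ring carbon that carries no hydrogen, and it sits between the carbon with the hydroxyl group and the carbon with the allyl ether oxygen. The ester group stands on the ring carbon next to the hydroxyl carbon, and the amide group stands on the ring carbon next to the ether carbon. On the allyl side, C5 is the terminal alkene carbon with two hydrogens, and C1 is the inner alkene carbon, joined to the methylene group on the oxygen.

What happens here is a closure of a six-membered ring by an aryl radical onto an allyl group.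

One new bond is drawn, C5-C8, and C5-C1 falls to a single bond. The unpaired electron is drawn on C8 in the reactant and on C1 in the product. The product has a new six-membered ring that holds the ether oxygen.

How far apart do C5 and C8 stand at the saddle point, and what has become of C5-C1 there? The optimised structure has C5-C8 of length 2.33 Å at the saddle point, with a C5-C1 distance of 1.34 Å at the saddle point. For the alkene bond, the computation finds a C5-C1 length of 1.32 Å at the path's start. Next come a C5-C8 distance of 1.51 Å at the path's product end and a C5-C1 distance of 1.48 Å at the end of the path.

How high is the climb to the transition state, and where does the step finish? A neural network potential named OrbMol v2 gave the energies and structures. Throughout, the zero is the starting minimum, in gas-phase free energy (low modes treated after Grimme, 298 K, 1 atm). The ring closure has a barrier of 6.6 kcal/mol. The step comes out with a -40.9 kcal/mol reaction energy, from the first minimum to the last. The path started from one initial conformer. The potential stands in for ωB97M-V in def2-TZVPD.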